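Notes on one step, starting from the drawing: `C/[CH:3]=[C:8](\Cl)C(=[OH+])[CH:2]=[CH2:7]>>C[C@H:3]1[CH2:7][CH+:2]C(O)=[C:8]1Cl`. C3 carries a methyl group and one hydrogen, and it is double-bonded to C8. C8 carries the chlorine and is joined to the central carbon, the one with the protonated oxygen. That oxygen holds the formal positive charge of the reactant. On the other side of the central carbon sits C2, double-bonded to C7. C7 is a methylene end with two hydrogens and no other group. So one of the two carbons that must join carries a methyl group, the other carries nothing but hydrogens, and the chlorine stands on the neighbour of C3.

As drawn, from left to right, this step is a Nazarov cyclisation.

What has to change? C7-C3 forms. C7-C2 drops to a single bond, and so does C8-C3. The product is a five-membered ring. In it the oxygen is a hydroxyl group on the central carbon, that carbon is double-bonded to C8, and the formal positive charge stands on C2.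

That leaves several things open. How long is the new bond at the saddle point? Does charge gather on either joining carbon on the way there? Where does the saddle point lie between reactant and product? How high is it, and where does the step end?

Length comes straight from the geometry: the optimised structure has C7-C3 at 2.16 Å at the transition state, against C7-C3 at 1.54 Å at the product end of the path.

By bond order is meant the Wiberg bond order in the IAO basis, by charge the IAO charge, at B3LYP-D3(BJ)/def2-SVP.

How far has the new bond come? C7-C3 has made 38% of its change in bond order at the transition state, with a bond order of 0.40 for C7-C3. And the two bonds that were drawn double? At the saddle point the calculation has a bond order of 1.43 for C7-C2 and a bond order of 1.35 for C8-C3.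

Now the charge on the joining carbons. The methylene end has -0.16 e on C7 at the reactant end of the path and -0.18 e on C7 at the transition state. The methyl-bearing end has 0.01 e on C3 at the reactant end of the path and -0.03 e on C3 at the transition state.

Placing the saddle point on the path: the saddle point is early, and along the path the bonds change in one stage.

Now the energies. Barriers are counted from the reactant at its lowest located minimum; unless something else is named they are given in free energy (harmonic, 1 M), in the gas phase, at ωB97M-V/def2-TZVP//B3LYP-D3(BJ)/def2-SVP. The step has a barrier of 21.4 kcal/mol in free energy (harmonic, 1 M) above the reactant at its lowest located minimum at ωB97M-V/def2-TZVP//B3LYP-D3(BJ)/def2-SVP in the gas phase. It ends with a reaction energy of -2.4 kcal/mol in free energy (harmonic, 1 M) between the separate, relaxed molecules of the two sides at ωB97M-V/def2-TZVP//B3LYP-D3(BJ)/def2-SVP in the gas phase.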